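`C=[C:1](N)[CH:8]([OH:6])[C:3](C)=[O:2]`

The bonds to make and break run between C1, C3, C8, O2, O6 and H6 in `C=[C:1](N)[CH:8]([OH:6])[C:3](C)=[O:2]>>C=[C:1](N)[C:3](C)([OH:2])[CH:8]=[O:6]`. This step is classed by the bonds that change in it: a carbon-carbon bond forms, a hydrogen-oxygen bond forms, a carbon-carbon bond breaks, a hydrogen-oxygen bond breaks, a carbon-oxygen single bond becomes a double bond and a carbon-oxygen double bond becomes a single bond; the other members are steps that start from one molecule, taken from two public data sets and computed anew, that share this pattern. Of a structure only the changing bonds, and which of them have an atom in common, decide on membership; 10 non-hydrogen atoms is the largest member's size.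

Notes on the drawing. The reactant is a neutral open-chain hydroxy ketone with no ring, and its carbon skeleton is a chain of five carbons: methylene end, C1, C8, C3, methyl group. C1 is an alkene carbon: it carries the double bond to the methylene end, an amino group and its single bond to C8. C8 bears one hydrogen, the hydroxyl oxygen O6 with its hydrogen H6, and the ketone carbon C3, so it has four different groups on it. C3 carries the methyl group and the double bond to O2. Two bonds break, C8-C1 and O6-H6, and two form, C3-C1 and O2-H6. C8-O6 rises to a double bond and C3-O2 drops to a single bond. At the saddle point the reacting atoms form a ring of six atoms. The product is branched at C3, a carbon with no hydrogen that now bears C1, C8, the methyl group and a hydroxyl group made of O2 and the former H6, while C8 is now an aldehyde carbon.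

Gas phase, electronic energies, barriers from the minimum at the reactant end of the path; the geometries come from B3LYP-D3(BJ)/def2-SVP. The barrier of this step: 48.0 kcal/mol at M06-2X/def2-TZVP; 48.4 kcal/mol at ωB97M-V/def2-TZVP; the move, +0.4 kcal/mol. Over 178 steps of the class, computed alike, that change has a median of +0.4 kcal/mol; its middle eight tenths run from -0.5 kcal/mol to +2.2 kcal/mol: this step lies inside that span. A small median move, +0.4 kcal/mol: the allowance is what to mind; for a next step of this class computed alike, add the class's median to its barrier at M06-2X/def2-TZVP and allow 1.8 kcal/mol either way for the barrier at ωB97M-V/def2-TZVP: eight of ten or more of the counted steps lay inside. This step's own barriers, 48.0 kcal/mol at M06-2X/def2-TZVP and 48.4 kcal/mol at ωB97M-V/def2-TZVP, differ by 0.4 kcal/mol; the class's median added gives a sum of 48.4 kcal/mol, 0.0 kcal/mol away: within the allowance. The 178 steps counted include this step.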